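How do I read this step from its structures, and how far does its barrier depend on the calculation behind it?

The groups at the reacting atoms come straight off the drawing: an ethyl group and a methyl group on one carbon, a chlorine on a second carbon, a lone hydrogen on a third: `CC[C:6](C)=[N+:1]=[N-:4].Cl[C:5]#[CH:9]>>CC[C@:6]1(C)[N:1]=[N:4][CH:9]=[C:5]1Cl`.

The step drawn here, read from left to right, is a 1,3-dipolar cycloaddition of a diazo compound to an alkyne.

In the diazo compound, C6 carries the ethyl and methyl groups and is doubly bonded to N1. N1 bears the formal positive charge and is doubly bonded to the end nitrogen, N4, which bears the formal negative charge. C6 holds no hydrogen. In the alkyne, C5 and C9 are joined by a triple bond. C5 carries the chlorine and C9 carries the hydrogen, so the two alkyne ends differ as drawn.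

The drawing pairs the ends in one way: C6 meets the chlorine-bearing C5, and N4 meets the hydrogen-bearing C9. Two bonds form, C6-C5 and N4-C9. C6-N1 drops to a single bond, and C5-C9 drops to a double bond. The bond N1-N4 is drawn double on both sides of the arrow, and both formal charges are gone from the product. At the saddle point, the reacting atoms form a ring of five atoms.

The product holds a new five-membered ring, closed by C6-C5 and N4-C9. In it, C6 bears the ethyl and methyl groups, C5 the chlorine and C9 the hydrogen.

Barriers from the separated molecules, in electronic energy, in the gas phase, on geometries optimised at B3LYP-D3(BJ)/def2-SVP. 5.7 kcal/mol at B3LYP-D3(BJ)/def2-SVP, 8.4 kcal/mol at B3LYP-D3(BJ)/def2-TZVP: this step's barrier moves by +2.7 kcal/mol between the two. The class's own record, 226 steps computed alike: a median move of +2.8 kcal/mol, eight of ten from +1.8 kcal/mol to +4.6 kcal/mol: this step lies inside that span. In eight of ten or more of these steps the class's median, added to the barrier at B3LYP-D3(BJ)/def2-SVP, gave the barrier at B3LYP-D3(BJ)/def2-TZVP to within 1.8 kcal/mol: on a next step of the class computed alike allow for that much. For this step too the sum came within the allowance: 8.5 kcal/mol, 0.1 kcal/mol from its barrier at B3LYP-D3(BJ)/def2-TZVP.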